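Which bonds have to be made and broken in this reaction, `C1CCC([C:2](=[CH2:4])/[CH:9]=[CH:8]\[CH3:5])C1>>C1CCC(/[C:2]([CH3:4])=[CH:9]/[CH:8]=[CH2:5])C1`? Two bonds are made or broken outright: H5-C4 forms and H5-C5 breaks. So one hydrogen, H5, leaves C5 and ends up on C4.

Where do those two carbons sit? Walk along the chain of the reactant. C4 is the methylene end, doubly bonded to C2. C2 is singly bonded to C9, C9 is doubly bonded to C8, and C8 carries C5, the methyl group that holds H5. That makes five carbons, and H5 starts on one end of the chain and finishes on the other.

What happens to the double bonds? Go through the product and compare it with the reactant. C2-C4 drops to a single bond, and C4 has become a methyl group. C9-C2 rises to a double bond. C8-C9 drops to a single bond. C5-C8 rises to a double bond, and C5 has become a methylene end. You start with a diene and you end with a diene: each of the two double bonds has shifted one place along the chain, towards C5. Count the changes and you get six bonds in the same step.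

And the ring on C2? It has five carbons as drawn, it appears unchanged on both sides, and none of its bonds changes. What does the drawing say about arrangement? In the reactant, C2 and C5 stand cis across the C8-C9 double bond. In the product, the ring and C8 stand trans across the C9-C2 double bond, which leaves C4 and C8 cis. Neither side carries a formal charge.

How high is the pass that H5 has to cross?

Energies are electronic, at B3LYP-D3(BJ)/def2-SVP; the barrier is counted from the minimum at the reactant end of the path; each number in a solvent rests on single points at the gas-phase geometries and is set against the gas phase; 0.5 kcal/mol or less counts as about the same.

For H5 to travel from C5 to C4, the calculation finds a barrier of 32.4 kcal/mol in the gas phase.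

The conductor-like model lowers the barrier by 0.2 kcal/mol in acetonitrile and lowers it by 0.1 kcal/mol in toluene: both count as about the same as in the gas phase.

SMD lowers the barrier by 0.4 kcal/mol in acetonitrile and lowers it by 0.3 kcal/mol in toluene: both count as about the same as in the gas phase.

Which of the two continuum models is used, the conductor-like one or SMD, moves the barrier by no more than 0.5 kcal/mol for either solvent.

By charge is meant the IAO charge.

The named atoms are the five chain carbons C2, C4, C5, C8 and C9 and the travelling hydrogen H5, and at them H5-C4 forms, H5-C5 breaks, C5-C8 rises to a double bond, C9-C2 rises to a double bond, C8-C9 drops to a single bond and C2-C4 drops to a single bond.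

Signs aside, the named atoms bear about as much charge at the transition state as at the reactant end of the path.

In every 100 steps computed alike whose named atoms bear about as much charge, signs aside, at the transition state, acetonitrile in the conductor-like model lowers the barrier in 51, raises it in 16 and leaves it about the same in 33: this step belongs to the 33 with about the same barrier; in SMD acetonitrile leaves this step's barrier about the same.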